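`CN(C)C(=O)[C:3](/[CH:6]=[CH:8]\[CH:1]=[CH2:7])=[CH2:9]`

A: The dimethylamide group sits on C3 in the reaction as drawn: `CN(C)C(=O)[C:3](/[CH:6]=[CH:8]\[CH:1]=[CH2:7])=[CH2:9]>>CN(C)C(=O)[C:3]1=[CH:6][CH:8]=[CH:1][CH2:7][CH2:9]1`. C3 also carries a double bond to the methylene end C9 and a single bond to C6.

B: And along the chain from C6?

A: C6 is double-bonded to C8, C8 is single-bonded to C1, and C1 is double-bonded to the second methylene end, C7. Read from C9 to C7, that makes six carbons with double and single bonds alternating, three double bonds in all.

B: Which end lies beside the dimethylamide group?

A: C9 does, one bond from C3. C7 stands at the other end of the chain, bonded to C1 and to two hydrogens.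

B: How is the middle double bond of the chain drawn?

A: C8-C6 is drawn cis, with C3 and C1 on the same side of it.

B: What does the product have that the chain lacks?

A: A ring. The product as drawn, `CN(C)C(=O)[C:3]1=[CH:6][CH:8]=[CH:1][CH2:7][CH2:9]1`, holds a six-membered carbon ring. Going round it, the atoms are C3, C6, C8, C1, C7, C9 and back to C3.

B: Then count the bond changes.

A: C7-C9 forms, and it is the one new bond. C7-C1, C8-C6 and C3-C9 each drop to a single bond. C1-C8 and C6-C3 each rise to a double bond. No bond breaks as drawn, and no hydrogen changes its carbon.

B: So the two methylene ends join, and the three double bonds of the chain become two double bonds in the ring?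

A: Yes, and the ring keeps the dimethylamide group on C3, now a carbon of a ring double bond.

B: Does anything change inside the dimethylamide group?

A: Nothing as drawn, and its carbonyl carbon stays singly bonded to C3.

B: How high is the barrier to this ring closure?

A: Energies are electronic, at B3LYP-D3(BJ)/def2-SVP; the barrier is counted from the minimum at the reactant end of the path; each number in a solvent rests on single points at the gas-phase geometries and is set against the gas phase; 0.5 kcal/mol or less counts as about the same. The calculation finds a barrier of 17.4 kcal/mol in the gas phase.

B: In acetonitrile the conductor-like model lowers the barrier by 0.4 kcal/mol and SMD lowers it by 0.9 kcal/mol: the first counts as about the same as in the gas phase.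

A: In toluene the conductor-like model lowers the barrier by 0.2 kcal/mol and SMD lowers it by 0.7 kcal/mol: the first counts as about the same as in the gas phase.

B: In the conductor-like model the barrier comes out about the same in acetonitrile and in toluene: 0.2 kcal/mol apart.

A: The charges are IAO charges.

B: The labelled atoms are the six chain carbons C3, C6, C8, C1, C7 and C9, and at them C7-C9 forms, C1-C8 and C6-C3 rise to double bonds, and C7-C1, C8-C6 and C3-C9 drop to single bonds.

A: At the transition state the labelled atoms bear about as much charge, signs aside, as at the reactant end of the path. In every 100 steps computed alike whose labelled atoms bear about as much charge, signs aside, at the transition state, acetonitrile in the conductor-like model lowers the barrier in 48, raises it in 17 and leaves it about the same in 35: this step belongs to the 35 with about the same barrier; in SMD acetonitrile lowers this step's barrier.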